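On the drawing `C[C:3](/[CH:9]=[C:1](/c1cccnc1)[CH:7]=[CH2:5])=[C:8]=O>>C[C:3]1=[CH:9][C:1](c2cccnc2)=[CH:7][CH2:5][C:8]1=O` we have one bond to make, C8-C5, and none to break. As drawn, from left to right, this step is a six-electron ring closure of a dienylketene to a cyclohexa-2,4-dienone. Let us walk along the chain. C8 is the ketene carbon: it holds the oxygen and a double bond to C3. C3 carries the methyl group and joins C9. C9 is double-bonded to C1, which carries the pyridine ring and joins C7. C7 is double-bonded to C5, a methylene end. The two ends of the chain are C8 and C5. The product on the right holds a six-membered ring.

The double bonds have to move as well. C8-C3 drops to a single bond, C3-C9 rises to a double bond, C9-C1 drops to a single bond, C1-C7 rises to a double bond, and C7-C5 drops to a single bond. That leaves us with open questions on the board. How close are the two chain ends at the transition state? How far has each bond come there? Does charge move at the two ends? How high is the climb, and where does the step end?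

We start with the distance, and the calculation places C8-C5 at 2.23 Å at the transition state, against C8-C5 at 1.52 Å at the product end of the path. The charges are IAO charges and the bond orders are of Wiberg's kind, in the IAO basis, at B3LYP-D3(BJ)/def2-SVP. For the forming bond we read a C8-C5 bond order of 0.26 at the transition state. C8-C5 has covered 25% of the way to its product bond order. What about the two bonds drawn single in the reactant, C3-C9 and C1-C7? The saddle point has a C3-C9 bond order of 1.28 at the transition state and a C1-C7 bond order of 1.20. And the three drawn double in the reactant? There we find a C8-C3 bond order of 1.43 at the transition state, a C9-C1 bond order of 1.50 and a C7-C5 bond order of 1.64. This is an early transition state. The path runs in one stage.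

Now the charges at the two ends. We begin with C8 with a charge of 0.43 e at the reactant end of the path and C5 with a charge of -0.28 e. Next come C8 with a charge of 0.39 e at the transition state and C5 with a charge of -0.32 e.

On to the climb. Unless something else is named, an energy here is an electronic energy at ωB97M-V/def2-TZVP on geometries from B3LYP-D3(BJ)/def2-SVP in the gas phase, and a barrier is counted from the minimum at the reactant end of the path. The calculation gives a 10.1 kcal/mol barrier in electronic energy above the minimum at the reactant end of the path at ωB97M-V/def2-TZVP//B3LYP-D3(BJ)/def2-SVP in the gas phase. Does a polar medium move the barrier? Going from the gas phase to the SMD (solvation model based on density) continuum model of acetonitrile at B3LYP-D3(BJ)/def2-SVP, in electronic energy, moves the barrier, counted from the minimum at the reactant end of the path, by 0.7 kcal/mol, which counts as about the same. The step closes with a -33.3 kcal/mol reaction energy in electronic energy between the minima at the two ends of the path at ωB97M-V/def2-TZVP//B3LYP-D3(BJ)/def2-SVP in the gas phase.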